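`O=c1o[cH:8][cH:5][cH:7][c:3]1Cl.c1ccc([C:6]#[CH:2])nc1>>O=C1O[C@H:8]2[CH:5]=[CH:7][C@:3]1(Cl)[CH:2]=[C:6]2c1ccccn1`

`O=c1o[cH:8][cH:5][cH:7][c:3]1F.c1ccc([C:6]#[CH:2])nc1>>O=C1O[C@H:8]2[CH:5]=[CH:7][C@:3]1(F)[CH:2]=[C:6]2c1ccccn1`

As drawn, from left to right, either reaction is a Diels-Alder reaction of a 2-pyrone with an alkyne.

The single change between the two structures is on C3 of the pyrone: the chloro member carries a chlorine atom there, the fluoro member a fluorine atom. The pyrone is a six-membered ring of one oxygen and five carbons. From the ring oxygen the ring runs through C8, C5, C7 and C3 to a carbonyl carbon, which closes back onto that oxygen. The diene is the four-carbon stretch from C3 through C7 and C5 to C8. The alkyne, common to both members, is a pyridine ring with an ethynyl group on the carbon next to the ring nitrogen; C2 is the terminal alkyne carbon and bears a hydrogen, and C6 bears the pyridine ring.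

Two bonds form, C3-C2 and C8-C6, and no bond is drawn as breaking. C3-C7 and C5-C8 each drop to a single bond, C7-C5 rises to a double bond, and C2-C6 goes from a triple to a double bond. The changed group thus stands directly on a reacting atom, one of the two diene ends that gains a new carbon-carbon bond, and next to the carbonyl carbon. Each product is a bicyclic lactone with bridgeheads C3 and C8, joined by three two-atom bridges: the ring oxygen with the carbonyl carbon, C5 with C7, and C2 with C6.

The zero of both barriers is the separated molecules; one set of geometries, from B3LYP-D3(BJ)/def2-SVP, serves both levels; which barrier is the lower is said only for gaps over 1.0 kcal/mol; every barrier below is an electronic energy in the gas phase.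

For the chloro member the barrier at B3LYP/def2-SVP is 23.8 kcal/mol, for the fluoro member it is 22.6 kcal/mol; the fluoro member's is the lower by 1.2 kcal/mol.

The chloro member's barrier stands at 14.0 kcal/mol and the fluoro member's at 13.5 kcal/mol at B3LYP-D3(BJ)/def2-SVP; at 0.5 kcal/mol apart the two are too close to call.

From B3LYP/def2-SVP to B3LYP-D3(BJ)/def2-SVP the chloro member's barrier moves by -9.8 kcal/mol and the fluoro member's by -9.1 kcal/mol: the gap (the fluoro member's barrier less the chloro member's) goes from -1.2 kcal/mol to -0.5 kcal/mol and so moves by 0.7 kcal/mol.

Across 533 counted pairs of 315 reactions in this class, by size, the median move is 9.3 kcal/mol for a barrier and 0.9 kcal/mol for a gap, and eight gaps of ten move by 2.0 kcal/mol or less; where the gap is called at B3LYP/def2-SVP, in 329 pairs, the order holds at B3LYP-D3(BJ)/def2-SVP in 238, turns in 6 and is too close to call in 85; this pair is one of those counted.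

With a further pair of the class in view, carry the gap over from B3LYP/def2-SVP to B3LYP-D3(BJ)/def2-SVP unchanged and allow 2.0 kcal/mol, which covers eight cases of ten; against a gap's 0.9 kcal/mol, a barrier's own median move is 9.3 kcal/mol: twice as much or more; the 2.0 kcal/mol comes from the spread of the gaps' moves and says nothing of the error of either level.

Worked on this pair: a move of 0.7 kcal/mol, within the allowance of 2.0 kcal/mol; the order of the two is called at B3LYP/def2-SVP and too close to call at B3LYP-D3(BJ)/def2-SVP.

How often such an estimate holds was counted on some computed cases of the class; for further cases it may hold less often.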